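`N[C:8](=O)[N:2](O)N[CH:7]=[O:6]>>N[C:8](=O)[O:6][CH:7]1N[N:2]1O`

Read off the structures, the bonds that change are these: N2-C7 forms, C8-O6 forms, and N2-C8 breaks. As drawn, the reactant is an open chain in which a carbamoyl group and a hydroxyl group sit on one nitrogen, whose neighbouring nitrogen bears a formyl group. The product holds a three-membered ring of one carbon and two nitrogens, with a carbamate group on the ring carbon.

The Wiberg bond orders (IAO basis, at B3LYP-D3(BJ)/def2-SVP) of the bonds that change, each at the reactant end of the path, at the transition state and at the product end: N2-C7 0.01, 0.82, 0.97; C8-O6 0.00, 0.38, 1.00; N2-C8 1.03, 0.46, 0.01; C7-O6 1.83, 1.21, 0.94.

N2-C7 joins the hydroxyl-bearing nitrogen to the formyl carbon, while C8-O6 joins the carbamoyl carbon to the formyl oxygen; in the calculation, at the transition state N2-C7, which forms, has gone through 85% of its change in bond order, the most among the bonds that form or break, and C8-O6, which forms, through 38%, the least. C8-O6 makes up 71% of the stretching of the three forming and breaking bonds in the transition state's imaginary mode (373i cm-1): the largest share.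

The IAO charges on the labelled atoms, at B3LYP-D3(BJ)/def2-SVP, in e, again at the reactant end of the path, the transition state and the product end: C7 0.32, 0.30, 0.26; O6 -0.42, -0.55, -0.36; C8 0.49, 0.53, 0.59; N2 0.02, 0.08, -0.07.

O6 is the oxygen of the formyl group in the reactant and the bridging oxygen of the carbamate group in the product, with C7 on one side and C8 on the other. The computed charges show that at the transition state O6 is more negative than at the reactant end of the path, by 0.13 e, and than at the product end, by 0.19 e. Summed without regard to sign, the charge on the labelled atoms is larger at the transition state than at either end of the path. Added up over the changing bonds that end at one atom, the Wiberg orders at the reactant end of the path, at the transition state and at the product end come to: O6 (C8-O6 and C7-O6): 1.83, 1.59, 1.94, lowest at the transition state. Lowest at the transition state, by 0.10 or more against both ends, in 95, neither lowest nor highest by that much in 5, highest in 0: that is how the sum of the orders of an atom's changing bonds stands in every 100 labelled atoms, in the steps computed for this set as this one was, that have two or more such bonds and are more negative at the transition state than at either end of the path; O6 is among the 95 with the lowest sum at the transition state.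

For the passage of the carbamoyl group from N2 to O6 through a ring of four reacting atoms, the calculation gives a barrier in electronic energy above the minimum at the reactant end of the path at ωB97M-V/def2-TZVP//B3LYP-D3(BJ)/def2-SVP in the gas phase that comes to 70.7 kcal/mol.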